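I look at the drawing and nothing else: `CCC[C:3]#[N+:8][N-:7][C:1](OC)=[O:9]>>CCC[c:3]1[n:8][n:7][c:1](OC)[o:9]1`. A propyl chain sits on C3, and C3 has a triple bond to N8. N8 carries a formal plus charge. Its neighbour N7 carries a formal minus charge and is bonded to C1. C1 bears a methoxy group and a double bond to O9. That is the whole reactant, an open chain with two formal charges side by side.

Now the product. C3-O9 forms, and that is the one new bond as drawn. I count the ring: C3, N8, N7, C1, O9, so five atoms. The propyl chain stays on C3, the methoxy group stays on C1, and both formal charges are gone.

As drawn, from left to right, this step is a ring closure of an N-acyl nitrile imine to a 1,3,4-oxadiazole. The ring closes through the carbonyl oxygen of the alkoxycarbonyl group on nitrogen, not through that group's alkoxy oxygen.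

The saddle point and the minima on both sides were optimised at B3LYP-D3(BJ)/def2-SVP. I keep those structures from here on. Three questions stay open. How high is the barrier? What is the energy of the whole step? How far does each number differ from level to level?

What follows is electronic energy at B3LYP-D3(BJ)/def2-SVP in the gas phase, with each barrier counted from the reactant at its lowest located minimum, wherever nothing else is named. I begin with the saddle point: the calculation gives a barrier of 12.2 kcal/mol at B3LYP-D3(BJ)/def2-SVP in the gas phase, in electronic energy, above the reactant at its lowest located minimum. For the whole step I write down a reaction energy of -20.0 kcal/mol at B3LYP-D3(BJ)/def2-SVP in the gas phase, in electronic energy, between the reactant and the product, each at its lowest located minimum.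

Next I change the basis set and leave the functional alone. On the same structures I take a single point. The saddle point now stands at a barrier of 10.6 kcal/mol at B3LYP-D3(BJ)/6-31G(d)//B3LYP-D3(BJ)/def2-SVP in the gas phase, in electronic energy, above the reactant at its lowest located minimum. With B3LYP-D3(BJ)/def2-SVP as the reference, B3LYP-D3(BJ)/6-31G(d)//B3LYP-D3(BJ)/def2-SVP gives a barrier, counted from the reactant at its lowest located minimum, that is 1.6 kcal/mol lower, in electronic energy in the gas phase. For the whole step, this single point gives a reaction energy of -23.2 kcal/mol at B3LYP-D3(BJ)/6-31G(d)//B3LYP-D3(BJ)/def2-SVP in the gas phase, in electronic energy, between the reactant and the product, each at its lowest located minimum.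

Now I change the functional and return to the basis set of the optimisation. One more single point comes on the same structures. The whole step comes out with a reaction energy of -25.4 kcal/mol at ωB97X-D/def2-SVP//B3LYP-D3(BJ)/def2-SVP in the gas phase, in electronic energy, between the reactant and the product, each at its lowest located minimum. For the saddle point I note a barrier of 12.6 kcal/mol at ωB97X-D/def2-SVP//B3LYP-D3(BJ)/def2-SVP in the gas phase, in electronic energy, above the reactant at its lowest located minimum. With B3LYP-D3(BJ)/def2-SVP as the reference, ωB97X-D/def2-SVP//B3LYP-D3(BJ)/def2-SVP moves the barrier, counted from the reactant at its lowest located minimum, by no more than 0.4 kcal/mol, in electronic energy in the gas phase: the two values count as about the same.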